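The bonds to be made and broken carry their atom labels in the reaction as drawn: `C[C@:5](N)([O:7]N)[CH2:4][CH3:8]>>C[C:5](N)([CH3:8])[CH2:4][O:7]N`. The class of this step gathers steps that start from one molecule, drawn from two public data sets and recomputed alike, in each of which, as here, a carbon-carbon bond forms, a carbon-oxygen bond forms, a carbon-carbon bond breaks and a carbon-oxygen bond breaks. In the steps of one class the same bonds change and the same ones share an atom; the members have at most 10 non-hydrogen atoms.

Which atoms does the step touch? C5 carries four different groups as drawn: a methyl group, an amino group, O7 and the methylene carbon C4. O7 in turn bears an amino group. C4 bears two hydrogens and the methyl carbon C8, and these two carbons make up an ethyl group on C5. The reactant is an open chain with no ring, and it has a stereocentre at C5.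

Which bonds change? C4-C8 breaks, and C5-O7 breaks. C5-C8 forms, and C4-O7 forms.

What is new in the product? C5 now bears two methyl groups, one of them C8, beside its amino group and C4, and the stereocentre drawn in the reactant is gone. C4 now bears O7 with its amino group, as a methylene carbon between C5 and O7.

What do the reacting atoms make at the saddle point? C4, C5, O7 and C8 form a ring of four atoms there.

Barriers from the minimum at the reactant end of the path, in electronic energy, in the gas phase, on geometries optimised at B3LYP-D3(BJ)/def2-SVP. Between B3LYP-D3(BJ)/def2-SVP and ωB97M-V/def2-TZVP this step's barrier moves by +5.5 kcal/mol: from 87.5 kcal/mol to 93.0 kcal/mol. The 95 steps of its class computed alike show +4.9 kcal/mol in the median for that change, eight of ten between +1.5 kcal/mol and +8.1 kcal/mol: this step lies inside that span. The barrier at ωB97M-V/def2-TZVP of a next step computed alike is estimated by its barrier at B3LYP-D3(BJ)/def2-SVP with the class's median added, give or take 3.4 kcal/mol: it held in eight of ten or more of these steps. 5.5 kcal/mol is this step's miss with nothing added, 0.6 kcal/mol its miss with the median added (87.5 kcal/mol gives 92.4 kcal/mol, against 93.0 kcal/mol at ωB97M-V/def2-TZVP); the second is within the allowance. The 95 steps counted include this step.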